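A: Start from the drawn reactant, `C[CH:1]1[O:2]N[C:6](=O)[CH:7]1C`. It is a ring of five atoms. C1 bears a methyl group and a hydrogen and is bonded to the ring oxygen O2. O2 is bonded to the ring nitrogen, which bears a hydrogen. The nitrogen is bonded to C6, the carbonyl carbon. C6 is bonded to C7, and C7 bears the other methyl group and closes the ring back to C1.

B: And the products?

A: `C/[CH:1]=[CH:7]\C` and `O=[C:6]1N[O:2]1`. The alkene takes C1 and C7 with their two methyl groups. The small ring keeps O2, the nitrogen and C6 with its carbonyl oxygen.

B: Then name the bonds. What has to go?

A: C1-O2 breaks and C7-C6 breaks. C6-O2 forms, which closes the ring of three atoms drawn in the second product. C1-C7 rises to a double bond.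

B: O2 and C6 both sit on the nitrogen already, so the new bond joins two neighbours of one atom. Which atoms make up the reacting ring?

A: C1, O2, C6 and C7, a ring of four atoms at the transition state.

B: My questions, then. Do the two breaking bonds give way one after the other? Where along the bond changes does the top of the path lie? How high is it?

A: Two conventions before any number. For the energies, what follows is electronic energy at B3LYP-D3(BJ)/def2-SVP in the gas phase wherever nothing else is named, with each barrier counted from the minimum at the reactant end of the path. For the bonds, the bond orders are of Wiberg's kind, in the IAO basis.

B: Begin at the reactant end. I want the distance between O2 and C6, and the state of the two bonds that are to break.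

A: In the calculation, at 3% of the stretch of the path in which the bonds change the electronic energy at B3LYP-D3(BJ)/def2-SVP in the gas phase is 34.5 kcal/mol above the minimum at the reactant end of the path, with C6-O2 at 1.96 Å (bond order 0.12), C7-C6 at 1.54 Å (0.92), C1-O2 at 1.66 Å (0.83).

B: Now the sequence of the two breaking bonds.

A: As the computed path has it, along the path C7-C6 lags behind C1-O2.

B: Can that be pinned to places on the path?

A: Yes: C1-O2 is half changed at 41% of the stretch of the path in which the bonds change, and C7-C6 is half changed at 64% of that stretch.

B: And the new bond across the ring?

A: By the same measure, C6-O2 is half changed at 50% of that stretch.

B: Where does the top lie among these?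

A: On the computed profile, the transition state comes at 59% of that stretch.

B: How is that position judged?

A: Judged by how far the bond changes have come, the transition state is late.

B: How do the three bonds stand relative to one another there?

A: Two statements can be made: at the transition state, C7-C6 is less advanced than C1-O2, and at the transition state, C7-C6 is less advanced than C6-O2.

B: Is there any resting place on the way?

A: The path has a single stage.

B: The height, then.

A: The optimised saddle point stands for a barrier in electronic energy above the minimum at the reactant end of the path at B3LYP-D3(BJ)/def2-SVP in the gas phase that comes to 81.7 kcal/mol.

B: And with the second functional on the same geometries?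

A: That single-point evaluation yields a barrier in electronic energy above the minimum at the reactant end of the path at ωB97M-V/def2-TZVP//B3LYP-D3(BJ)/def2-SVP in the gas phase that comes to 82.3 kcal/mol.

B: Finish at the product end. Look at what remains between the alkene carbons and the small ring, and at the new bond from C6 to O2.

A: There, at 97% of the stretch of the path in which the bonds change the electronic energy at B3LYP-D3(BJ)/def2-SVP in the gas phase is 63.3 kcal/mol above the minimum at the reactant end of the path, with C6-O2 at 1.34 Å (bond order 0.98), C7-C6 at 2.30 Å (0.10), C1-O2 at 2.50 Å (0.01).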